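The question is how high the barrier of this step is, and in which kind of energy and from which starting point it is counted: `COC(=O)[CH-:7][N+:9](=O)[O-].O=[N+:3]([O-])[CH:8]=[CH2:5]>>COC(=O)[C@@H:7]([N+:9](=O)[O-])[CH2:5][CH:8]=[N+:3]([O-])[O-]`.

As drawn, C7 carries one hydrogen, a methyl ester group and the nitro group on N9, and it bears the formal negative charge. In the partner, C8 carries the nitro group on N3 and is double-bonded to C5, a methylene end. Reading across the arrow, C7-C5 forms, the C5-C8 bond drops to a single bond, C8-N3 gains double-bond character and the N=O bond on N3 drops to a single bond. No bond breaks.

As drawn, from left to right, this step is a conjugate addition to a nitroalkene.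

The forecaster reasoned that the charge on C7 was shared by the ester and the nitro group, which would make the anion a reluctant nucleophile. Losing that delocalisation should cost energy. The acceptor should be strongly activated, with the nitro group on N3 pulling electron density from C5. The forecaster judged the approach to the terminal C5 to be easy. A new carbon-carbon sigma bond, gained at the expense of a pi bond, should be a net benefit even with some charge stabilisation lost in the product. The forecaster expected a low barrier and a moderately exothermic reaction, with the strong acceptor offset by the reluctant nucleophile.

Barriers are counted from the separated molecules; the geometries were optimised in that medium too; unless something else is named they are given in electronic energy, in a conductor-like polarizable continuum model of dimethyl sulfoxide, at ωB97M-V/def2-TZVP//B3LYP-D3(BJ)/ma-def2-SVP (with p functions on hydrogen).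

The calculation gives a barrier of 4.4 kcal/mol in electronic energy above the separated molecules at ωB97M-V/def2-TZVP//B3LYP-D3(BJ)/ma-def2-SVP (with p functions on hydrogen) in a conductor-like polarizable continuum model of dimethyl sulfoxide. On the height of this saddle point, the blind forecast of 8.0 kcal/mol for the barrier in electronic energy above the separated molecules at ωB97M-V/def2-TZVP//B3LYP-D3(BJ)/ma-def2-SVP (with p functions on hydrogen) in a conductor-like polarizable continuum model of dimethyl sulfoxide was 3.6 kcal/mol too high.

The kinds of energy now follow one another, each still counted from the same zero. Zero-point energy is the vibrational energy that a molecule keeps even in its lowest vibrational state. With this term included, the step has a barrier of 5.7 kcal/mol in electronic energy with zero-point energy above the separated molecules at ωB97M-V/def2-TZVP//B3LYP-D3(BJ)/ma-def2-SVP (with p functions on hydrogen) in a conductor-like polarizable continuum model of dimethyl sulfoxide. Next in line stands a barrier of 5.3 kcal/mol in enthalpy above the separated molecules at ωB97M-V/def2-TZVP//B3LYP-D3(BJ)/ma-def2-SVP (with p functions on hydrogen) in a conductor-like polarizable continuum model of dimethyl sulfoxide. The harmonic treatment then yields a barrier of 18.1 kcal/mol in free energy (harmonic, 1 atm) above the separated molecules at ωB97M-V/def2-TZVP//B3LYP-D3(BJ)/ma-def2-SVP (with p functions on hydrogen) in a conductor-like polarizable continuum model of dimethyl sulfoxide. Treating the low modes after Grimme yields a barrier of 19.0 kcal/mol in free energy (low modes after Grimme, 1 atm) above the separated molecules at ωB97M-V/def2-TZVP//B3LYP-D3(BJ)/ma-def2-SVP (with p functions on hydrogen) in a conductor-like polarizable continuum model of dimethyl sulfoxide. The standard state comes next, and the harmonic treatment there stands at a barrier of 16.2 kcal/mol in free energy (harmonic, 1 M) above the separated molecules at ωB97M-V/def2-TZVP//B3LYP-D3(BJ)/ma-def2-SVP (with p functions on hydrogen) in a conductor-like polarizable continuum model of dimethyl sulfoxide. The Grimme treatment on that same footing arrives at a barrier of 17.1 kcal/mol in free energy (low modes after Grimme, 1 M) above the separated molecules at ωB97M-V/def2-TZVP//B3LYP-D3(BJ)/ma-def2-SVP (with p functions on hydrogen) in a conductor-like polarizable continuum model of dimethyl sulfoxide.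

All of these start from the separated molecules. The second possible zero is the complex that the two molecules form, the minimum at the reactant end of the path. Starting from this minimum, the calculation finds a barrier of 7.1 kcal/mol in electronic energy above the complex of the two partners at ωB97M-V/def2-TZVP//B3LYP-D3(BJ)/ma-def2-SVP (with p functions on hydrogen) in a conductor-like polarizable continuum model of dimethyl sulfoxide. With zero-point energy included, this start has a barrier of 7.6 kcal/mol in electronic energy with zero-point energy above the complex of the two partners at ωB97M-V/def2-TZVP//B3LYP-D3(BJ)/ma-def2-SVP (with p functions on hydrogen) in a conductor-like polarizable continuum model of dimethyl sulfoxide. The enthalpy counterpart is a barrier of 6.7 kcal/mol in enthalpy above the complex of the two partners at ωB97M-V/def2-TZVP//B3LYP-D3(BJ)/ma-def2-SVP (with p functions on hydrogen) in a conductor-like polarizable continuum model of dimethyl sulfoxide. The harmonic treatment from the complex yields a barrier of 10.2 kcal/mol in free energy (harmonic, 1 atm) above the complex of the two partners at ωB97M-V/def2-TZVP//B3LYP-D3(BJ)/ma-def2-SVP (with p functions on hydrogen) in a conductor-like polarizable continuum model of dimethyl sulfoxide. The count with Grimme's low modes comes to a barrier of 8.9 kcal/mol in free energy (low modes after Grimme, 1 M) above the complex of the two partners at ωB97M-V/def2-TZVP//B3LYP-D3(BJ)/ma-def2-SVP (with p functions on hydrogen) in a conductor-like polarizable continuum model of dimethyl sulfoxide.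

What remains is where the step leads. The step has a reaction energy in electronic energy between the separate, relaxed molecules of the two sides at ωB97M-V/def2-TZVP//B3LYP-D3(BJ)/ma-def2-SVP (with p functions on hydrogen) in a conductor-like polarizable continuum model of dimethyl sulfoxide that comes to -17.9 kcal/mol. The blind forecast of -9.0 kcal/mol for the reaction energy in electronic energy between the separate, relaxed molecules of the two sides at ωB97M-V/def2-TZVP//B3LYP-D3(BJ)/ma-def2-SVP (with p functions on hydrogen) in a conductor-like polarizable continuum model of dimethyl sulfoxide was 8.9 kcal/mol too high. The path has a reaction energy in electronic energy between the minima at the two ends of the path at ωB97M-V/def2-TZVP//B3LYP-D3(BJ)/ma-def2-SVP (with p functions on hydrogen) in a conductor-like polarizable continuum model of dimethyl sulfoxide that comes to -15.2 kcal/mol. The path also shows a reaction energy in electronic energy between the minima at the two ends of the path at B3LYP-D3(BJ)/ma-def2-SVP (with p functions on hydrogen) in a conductor-like polarizable continuum model of dimethyl sulfoxide that comes to -11.9 kcal/mol.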